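The bonds to be made and broken are read by their labels from `CC(=O)[C:9](/[CH:6]=[CH:1]\[CH:4]=[CH:8]\C)=[C:2]=O>>CC(=O)[C:9]1=[CH:6][CH:1]=[CH:4][C@@H:8](C)[C:2]1=O`: C2-C8 has to be made, and no bond breaks.

As drawn, from left to right, this step is a six-electron ring closure of a dienylketene to a cyclohexa-2,4-dienone.

What is the starting molecule? It is the open chain `C/[CH:8]=[CH:4]/[CH:1]=[CH:6]\[C:9](=[C:2]=O)C(C)=O`. C9 carries an acetyl group and stands in a double bond to C2, the ketene carbon that bears the oxygen. C9 also carries a chain of four carbons, C6, C1, C4 and C8, with double bonds between C6 and C1 and between C4 and C8. Each of these four carbons has one hydrogen, and C8 also has a methyl group.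

Which atoms meet? C2 meets C8, the chain end with the methyl group.

What happens to the bonds between them? C2-C9 drops to a single bond. C9-C6 rises to a double bond. C6-C1 drops to a single bond. C1-C4 rises to a double bond. C4-C8 drops to a single bond.

What is new in the product? `CC(=O)[C:9]1=[CH:6][CH:1]=[CH:4][C@@H:8](C)[C:2]1=O` has a new six-membered carbon ring. C2 is now a ketone carbon, and C8 is a saturated carbon bearing its hydrogen and the methyl group.

Geometries from B3LYP-D3(BJ)/def2-SVP; on them electronic energies in the gas phase, barriers from the reactant at its lowest located minimum. Between B3LYP/def2-SVP and B3LYP-D3(BJ)/def2-SVP this step's barrier moves by -2.8 kcal/mol: from 11.1 kcal/mol to 8.3 kcal/mol. That move has a median of -2.0 kcal/mol in its class (115 steps computed alike) and runs from -3.6 kcal/mol to -1.0 kcal/mol in eight of ten: this step lies inside that span. The barrier at B3LYP-D3(BJ)/def2-SVP of a next step computed alike is estimated by its barrier at B3LYP/def2-SVP with the class's median added, give or take 1.6 kcal/mol: eight of ten or more of the counted steps lay inside. If nothing is added, this step's barrier at B3LYP/def2-SVP is 2.8 kcal/mol off the one at B3LYP-D3(BJ)/def2-SVP; adding the median gives 9.1 kcal/mol and leaves 0.8 kcal/mol: within the allowance. The 115 steps counted include this step.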